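`[CH2:7]=[O+:9][O-:8].CC(C)(C)[CH:5]=[CH2:1]>>CC(C)(C)[CH:5]1[CH2:7][O:9][O:8][CH2:1]1`

`[CH2:7]=[O+:9][O-:8].CSc1ccc([CH:5]=[CH2:1])cc1>>CSc1ccc([CH:5]2[CH2:7][O:9][O:8][CH2:1]2)cc1`

The pair shown is made of two reactions of a single class: from left to right as drawn, a 1,3-dipolar cycloaddition of a carbonyl oxide to an alkene each time.

The tert-butyl member and the 4-(methylthio)phenyl member share one left-hand partner, the carbonyl oxide: a chain of C7, O9 and O8, with a positive formal charge on O9 and a negative one on O8. The other molecule on the left-hand side is in each case an alkene with its double bond between C5 and C1, and C1 is a terminal methylene. The right-hand side is a single molecule, built on a saturated five-membered ring of three carbons and two neighbouring oxygens. The ring runs C5, C7, O9, O8, C1 and back to C5. It holds two bonds that the left-hand side lacks: C7-C5 forms, and O8-C1 forms. C7-O9 drops to a single bond, C5-C1 drops to a single bond, and the formal charges are gone. The one group that differs stands on C5, an atom whose bonds change, on both sides of each reaction. In the tert-butyl member it is a tert-butyl group, joined through its quaternary carbon. In the 4-(methylthio)phenyl member it is a phenyl ring joined directly to C5, with the methylthio group on the ring position opposite that link.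

The four reaction energies are electronic energies, computed at B3LYP-D3(BJ)/def2-SVP; structures are not part of the comparison: reactants and products are the gas-phase ones in both media; lower means more negative or less positive, and a lower member is named only where the two differ by more than 1.0 kcal/mol; a reaction energy is, for both members, the difference between the separate, relaxed molecules of the two sides, left-hand side subtracted from right-hand side. In the gas phase the reaction energy of the tert-butyl member is -66.7 kcal/mol and that of the 4-(methylthio)phenyl member -64.4 kcal/mol: a difference of 2.3 kcal/mol, and the tert-butyl member lies lower. In a conductor-like polarizable continuum model of toluene, -64.8 kcal/mol is computed as the reaction energy of the tert-butyl member, -62.0 kcal/mol as that of the 4-(methylthio)phenyl member; the difference comes to 2.8 kcal/mol, and the lower value belongs to the tert-butyl member. The difference, the 4-(methylthio)phenyl member's reaction energy less the tert-butyl member's, is what a formal exchange would cost or give: the 4-(methylthio)phenyl member's reaction forwards together with the tert-butyl member's backwards. Between the gas phase and the conductor-like model of toluene the shifts in reaction energy are +1.9 kcal/mol for the tert-butyl member, +2.4 kcal/mol for the 4-(methylthio)phenyl member; the difference between the two changes by 0.5 kcal/mol, from +2.3 kcal/mol to +2.8 kcal/mol. In this class, where 196 pairs of 175 reactions are counted, a reaction energy shifts by 2.3 kcal/mol in the median, a difference by 0.3 kcal/mol (sizes only); eight in ten differences change by 0.6 kcal/mol at most; a lower member is named in the gas phase in 136 pairs; in the conductor-like model of toluene that member stays lower in 130, gives way in none, and the call is too close in 6; this pair is part of that count. If a further pair from the class is to be judged, take the difference in the conductor-like model of toluene to be its value in the gas phase: within 0.6 kcal/mol of that value eight times out of ten; the lower member stays the lower in 130 of 136 pairs that can be ranked; one reaction energy alone shifts by 2.3 kcal/mol in the median, at least double the 0.3 kcal/mol of a difference; the 0.6 kcal/mol reflects how the differences scatter, not how accurate the continuum model is. This pair: a change of 0.5 kcal/mol in the difference, within the 0.6 kcal/mol that covers eight pairs in ten; and the tert-butyl member keeps the lower reaction energy from the gas phase to the conductor-like model of toluene.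

How often such an estimate holds was counted on some computed cases of the class; for further cases it may hold less often.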